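`c1c(ccc(c1)S(=O)(=O)N)Nc1ncc(c(N([C:5](=[O:8])[O:2][C:6]([CH3:1])(C)C)c2sc3cc(ccc3n2)C)n1)C`

The forecaster thought first of the tertiary carbon C6 in this reaction: `c1c(ccc(c1)S(=O)(=O)N)Nc1ncc(c(N([C:5](=[O:8])[O:2][C:6]([CH3:1])(C)C)c2sc3cc(ccc3n2)C)n1)C>>O=S(=O)(N)c1ccc(cc1)Nc1ncc(C)c(N([C:5](=[O:2])[OH:8])c2nc3ccc(cc3s2)C)n1.[C:6](=[CH2:1])(C)C`. In kind, the step is a loss of isobutene from a tert-butyl carbamate. In the drawn structures O8-H1 forms, O2-C6 breaks and C1-H1 breaks; C5-O8 becomes single, C5-O2 becomes a double bond and C6-C1 turns into a double bond. What needs answering here? How high is the barrier, and how long are O8-H1 and O2-C6 at the saddle point?

The forecaster reasoned that a tertiary carbon would bear positive charge well. It expected cleavage of O2-C6 to be further along than the proton transfer. The forecaster pictured a tight ion pair at the transition state, with a tert-butyl cation handing a proton to a carbamate anion. The O2-C6 bond should then be stretched well past a normal single bond. The proton should be about shared between C1 and O8. What of the barrier? The forecaster reasoned that the benzothiazole and pyrimidine rings on the nitrogen would draw its lone pair away. The carbamate should then act as a better leaving group, and that should lower the barrier slightly against a simple alkyl carbamate. A less basic carbonyl oxygen was thought to offset part of that gain.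

Now the calculation has to answer. OrbMol v2 (a neural network potential) provided the energies and geometries. The potential was built to copy ωB97M-V with def2-TZVPD. A small network taught on like steps at the potential's target DFT level adjusted the electronic energies and left the geometries unchanged. For the energies, the zero is the starting minimum, in gas-phase electronic energy. How high does the barrier come out? The calculation shows a barrier of 38.2 kcal/mol. The blind forecast of 39.0 kcal/mol for the barrier came out 0.8 kcal/mol too high. What is the energy balance of the step? It comes to a 10.0 kcal/mol reaction energy, from one end of the path to the other, where the products stay together as one complex. A single starting conformer underlies the barrier.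

GFN2-xTB yielded the Wiberg bond orders. What can they say of each bond at the transition state? Take first the three bonds that are drawn single on one side and double on the other. The calculation returns a bond order of 1.38 for C5-O8 at the saddle point, a bond order of 1.46 for C5-O2 and a bond order of 1.35 for C6-C1. The bonds drawn as forming or breaking carry a bond order of 0.24 for O8-H1, a bond order of 0.15 for O2-C6 and a bond order of 0.57 for C1-H1. The forecaster expected the proton to be about shared, but these bond orders put it more on C1 than on O8.

Now the lengths. Start with the hydrogen on C1: the optimised structures show a C1-H1 separation of 1.09 Å at the reactant end of the path, next to C1-H1 at 1.23 Å at the saddle point. What of the bond that this atom makes to O8? The computed geometries put O8-H1 at 0.98 Å at the path's end, against O8-H1 at 1.45 Å in the transition state. The forecast of 1.35 Å for O8-H1 turned out 0.10 Å too short. That leaves the bond from O2 to the tertiary carbon, with O2-C6 of length 1.47 Å at the path's reactant end and O2-C6 at 2.26 Å at the saddle point. The forecast of 2.45 Å for O2-C6 lay 0.19 Å too long. Zero-point energy is not part of the electronic energies, while a hydrogen moves in this step.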